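`C/[N:2]=[N+:7](\C)[N-:5]C(=O)C(F)(F)F.C[CH:4]=[CH2:6]>>C[N:2]1[N:7](C)[N:5](C(=O)C(F)(F)F)[C@@H:4](C)[CH2:6]1`

`C/[N:2]=[N+:7](\C)[N-:5]C(=O)C(F)(F)F.C1CC1[CH:4]=[CH2:6]>>C[N:2]1[N:7](C)[N:5](C(=O)C(F)(F)F)[C@@H:4](C2CC2)[CH2:6]1`

As drawn, from left to right, either reaction is a 1,3-dipolar cycloaddition of an azimine to an alkene.

What stays the same in both reactions: the azimine, a chain of three nitrogens. N2 carries a methyl group and is drawn double-bonded to N7, the middle atom, which carries a second methyl group and the formal positive charge. N5, at the other end, carries the formal negative charge and a trifluoroacetyl group, attached through its carbonyl carbon. The alkene has the same reacting pair in both reactions: C6 is the terminal methylene end, C4 the substituted alkene carbon. Two bonds form in each reaction: N2-C6 and N5-C4. As drawn, no bond breaks. N2-N7 and C6-C4 each drop to a single bond. The formal charges on N7 and N5 are gone in the drawn product.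

The one group that differs sits directly on C4, an atom that takes a new bond. The methyl member has a methyl group there, and its alkene is propene. The cyclopropyl member has a cyclopropyl group there, attached through one ring carbon, and its alkene is vinylcyclopropane.

Each product is a saturated five-membered ring of three adjacent nitrogens and two carbons. In it, N2 and N7 keep their methyl groups, N5 keeps the trifluoroacetyl group, C6 is a ring methylene, and C4 is a ring carbon holding one hydrogen and the varied group.

For either member a barrier is the height above the separated molecules; at 1.0 kcal/mol or less a gap counts as too close to call; the numbers compared are electronic energies in the gas phase; each structure is the one optimised at B3LYP-D3(BJ)/def2-SVP, whatever the level of its energy. Each member's transition state is the exo one; the endo paths are not compared here. At B3LYP-D3(BJ)/def2-SVP the calculation gives 4.5 kcal/mol for the methyl member and 2.4 kcal/mol for the cyclopropyl member: the cyclopropyl member has the lower barrier, by 2.1 kcal/mol. The methyl member comes to a barrier of 10.8 kcal/mol at B3LYP-D3(BJ)/def2-TZVP, the cyclopropyl member to one of 9.4 kcal/mol; the gap is 1.4 kcal/mol, and the lower barrier is the cyclopropyl member's. The barriers move by +6.3 kcal/mol for the methyl member and by +7.0 kcal/mol for the cyclopropyl member between B3LYP-D3(BJ)/def2-SVP and B3LYP-D3(BJ)/def2-TZVP; the gap between the two, counted as the cyclopropyl member's barrier less the methyl member's, changes from -2.1 kcal/mol to -1.4 kcal/mol, by 0.7 kcal/mol. Taking the counted pairs of the class together, 189 pairs of 162 reactions, a single barrier moves by a median of 6.3 kcal/mol, the gap of a pair by a median of 0.7 kcal/mol, signs left aside; eight of ten gaps stay within 1.3 kcal/mol; among the 117 pairs with a called gap at B3LYP-D3(BJ)/def2-SVP the order is the same at B3LYP-D3(BJ)/def2-TZVP for 86, the other way round for none and too close to call for 31; this pair is among those counted. For a further pair of this class, the gap at B3LYP-D3(BJ)/def2-TZVP is usually found within 1.3 kcal/mol of the gap at B3LYP-D3(BJ)/def2-SVP; a single barrier is another matter: its median move, 6.3 kcal/mol, is at least twice the gap's, 0.7 kcal/mol; how true either level is lies outside these numbers. The gap of this pair moves by 0.7 kcal/mol, which lies within the 1.3 kcal/mol that covers eight cases of ten; and the order stands: the lower barrier is the cyclopropyl member's at B3LYP-D3(BJ)/def2-SVP and at B3LYP-D3(BJ)/def2-TZVP.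

How often such an estimate holds was counted on some computed cases of the class; for further cases it may hold less often.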